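What sits at the reacting atoms? The step as drawn is `[CH3:1][OH:9].COC(=O)CC[C:3](C)=[O:4]>>[CH2:1]=[O:9].COC(=O)CC[C@@H:3](C)[OH:4]`. C1 bears three hydrogens, H1 among them, and the hydroxyl oxygen O9, which bears H9. C3 is a ketone carbon with no hydrogen on it: it bears the carbonyl oxygen O4, a methyl group and a chain of two methylene groups that ends in a methyl ester. Two bonds form, H1-C3 and H9-O4, and two break, H1-C1 and O9-H9. C1-O9 rises to a double bond, and C3-O4 drops to a single bond.

The step drawn here, read from left to right, is an uncatalysed transfer of two hydrogens from an alcohol to a carbonyl group.

What would such a step cost? The forecaster reasoned that the ketone carbonyl drew stabilisation from two alkyl groups. It reasoned that the carbonyl group formed from the alcohol would have no such help. It concluded that reducing the ketone should gain less than oxidising the alcohol costs, and that the step should run uphill. The ester group was thought to stand too remote to change this. And the climb? The forecaster pictured both hydrogens moving across one cyclic arrangement. It reasoned that nothing in the system would ease the transfer. It reasoned that partial charge would gather on carbons poorly placed to carry it. The uphill reaction should also add its cost to the climb.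

As to the terms of the count, here the level is ωB97M-V/def2-TZVP//B3LYP-D3(BJ)/def2-SVP in the gas phase, energies are told in electronic energy and a barrier is measured from the separated molecules, save where something else is named. How high is the saddle point, then? The calculation finds a barrier of 32.4 kcal/mol in electronic energy above the separated molecules at ωB97M-V/def2-TZVP//B3LYP-D3(BJ)/def2-SVP in the gas phase. On the height of the pass, the blind forecast of 42.0 kcal/mol for the barrier in electronic energy above the separated molecules at ωB97M-V/def2-TZVP//B3LYP-D3(BJ)/def2-SVP in the gas phase was 9.6 kcal/mol too high.

Is that the one number to quote? The two partners can also meet in a complex, and that minimum offers a second zero. The same saddle point stands at a barrier of 41.5 kcal/mol in electronic energy above the complex of the two partners at ωB97M-V/def2-TZVP//B3LYP-D3(BJ)/def2-SVP in the gas phase. How far apart do the two zeros lie at the level of the geometry? Counted from the complex of the two partners the barrier in electronic energy at B3LYP-D3(BJ)/def2-SVP in the gas phase is 13.7 kcal/mol higher than counted from the separated molecules. The depth of the complex is no sharp number here: in a double-zeta basis close partners borrow each other's basis functions, and that lowers both the complex and the transition state by a few kcal/mol against the separated molecules.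

What remains if the structures stay fixed and only the energy method changes? With the saddle point and the minima on both sides kept as optimised at B3LYP-D3(BJ)/def2-SVP, the barrier in electronic energy above the separated molecules in the gas phase comes to 21.7 kcal/mol at B3LYP-D3(BJ)/def2-SVP, 25.9 kcal/mol at B3LYP-D3(BJ)/6-31G(d), 28.8 kcal/mol at B3LYP-D3(BJ)/def2-TZVP, 31.7 kcal/mol at ωB97X-D/def2-TZVP and 32.4 kcal/mol at ωB97M-V/def2-TZVP. How far does each one depart from the level of the geometry? With B3LYP-D3(BJ)/def2-SVP as the reference, B3LYP-D3(BJ)/6-31G(d)//B3LYP-D3(BJ)/def2-SVP gives a barrier, counted from the separated molecules, that is 4.2 kcal/mol higher, in electronic energy in the gas phase. Then, with B3LYP-D3(BJ)/def2-SVP as the reference, B3LYP-D3(BJ)/def2-TZVP//B3LYP-D3(BJ)/def2-SVP gives a barrier, counted from the separated molecules, that is 7.1 kcal/mol higher, in electronic energy in the gas phase. The third case reads alike: with B3LYP-D3(BJ)/def2-SVP as the reference, ωB97X-D/def2-TZVP//B3LYP-D3(BJ)/def2-SVP gives a barrier, counted from the separated molecules, that is 10.0 kcal/mol higher, in electronic energy in the gas phase.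

Where does the step lead? It ends at `C=O` and `COC(=O)CC[C@@H](C)O`.

The calculation finds an 11.8 kcal/mol reaction energy in electronic energy between the minima at the two ends of the path at ωB97M-V/def2-TZVP//B3LYP-D3(BJ)/def2-SVP in the gas phase. The geometry's own level yields a 12.2 kcal/mol reaction energy in electronic energy between the minima at the two ends of the path at B3LYP-D3(BJ)/def2-SVP in the gas phase. The two sides show an 8.8 kcal/mol reaction energy in electronic energy between the separate, relaxed molecules of the two sides at ωB97M-V/def2-TZVP//B3LYP-D3(BJ)/def2-SVP in the gas phase. The blind forecast of 9.0 kcal/mol for the reaction energy in electronic energy between the separate, relaxed molecules of the two sides at ωB97M-V/def2-TZVP//B3LYP-D3(BJ)/def2-SVP in the gas phase was 0.2 kcal/mol too high, which counts as a hit.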